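You asked me which number is really meant when somebody quotes the barrier of this step, so let us build the answer up from the structures.

Look at the step as drawn, `Cc1cc(-c2ccc(C(F)(F)F)cc2)c[c:4]([N:2]=[N+:7]=[N-:5])[n:3]1>>Cc1cc(-c2ccc(C(F)(F)F)cc2)c[c:4]2[n:2][n:7][n:5][n:3]12`: the bond to be made is N3-N5, between the end nitrogen of the azide and the nitrogen of the six-membered ring, and no bond has to be broken as drawn. C4-N2 gains double-bond character on the way. The product carries a new five-membered ring of four nitrogens and one carbon. The step drawn here, read from left to right, is an azide-tetrazole ring closure.

Three questions are open. How high is the saddle point above the open azide? How far does that figure move when we change what we count, how we compute it and what surrounds the molecule? And where does the step end up?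

We need a convention before any figure means anything: what follows is electronic energy at ωB97M-V/def2-TZVP on geometries from B3LYP-D3(BJ)/def2-SVP in the gas phase, with each barrier counted from the reactant at its lowest located minimum, wherever nothing else is named. On that footing, the closure has a barrier that comes to 19.6 kcal/mol in electronic energy above the reactant at its lowest located minimum at ωB97M-V/def2-TZVP//B3LYP-D3(BJ)/def2-SVP in the gas phase.

Now walk through the kinds of energy, one at a time. With zero-point energy included, the step shows a barrier that comes to 19.2 kcal/mol in electronic energy with zero-point energy above the reactant at its lowest located minimum at ωB97M-V/def2-TZVP//B3LYP-D3(BJ)/def2-SVP in the gas phase. The enthalpy of activation is the enthalpy difference between the saddle point and the reactant, meaning the electronic energy plus the zero-point and thermal terms and the pressure-volume term. For this closure we get a barrier that comes to 18.5 kcal/mol in enthalpy above the reactant at its lowest located minimum at ωB97M-V/def2-TZVP//B3LYP-D3(BJ)/def2-SVP in the gas phase. Free energy is the next stop, and there the calculation arrives at a barrier that comes to 20.4 kcal/mol in free energy (harmonic, 1 atm) above the reactant at its lowest located minimum at ωB97M-V/def2-TZVP//B3LYP-D3(BJ)/def2-SVP in the gas phase. Treating the low modes in another way gives a barrier that comes to 20.0 kcal/mol in free energy (low modes after Grimme, 1 atm) above the reactant at its lowest located minimum at ωB97M-V/def2-TZVP//B3LYP-D3(BJ)/def2-SVP in the gas phase. Changing the standard state gives a barrier that comes to 20.4 kcal/mol in free energy (harmonic, 1 M) above the reactant at its lowest located minimum at ωB97M-V/def2-TZVP//B3LYP-D3(BJ)/def2-SVP in the gas phase. Making both changes gives a barrier that comes to 20.0 kcal/mol in free energy (low modes after Grimme, 1 M) above the reactant at its lowest located minimum at ωB97M-V/def2-TZVP//B3LYP-D3(BJ)/def2-SVP in the gas phase.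

Next, keep the geometries and change the method that supplies the energies. With the saddle point and the minima on both sides kept as optimised at B3LYP-D3(BJ)/def2-SVP, the barrier in electronic energy above the reactant at its lowest located minimum in the gas phase comes to 19.9 kcal/mol at B3LYP-D3(BJ)/def2-SVP, 23.1 kcal/mol at M06-2X/def2-TZVP, 21.3 kcal/mol at ωB97X-D/def2-TZVP and 19.6 kcal/mol at ωB97M-V/def2-TZVP. Set each method against the one that produced the geometries. From B3LYP-D3(BJ)/def2-SVP to M06-2X/def2-TZVP//B3LYP-D3(BJ)/def2-SVP the barrier, counted from the reactant at its lowest located minimum, rises by 3.2 kcal/mol; both barriers are in electronic energy in the gas phase. For the remaining comparison, from B3LYP-D3(BJ)/def2-SVP to ωB97X-D/def2-TZVP//B3LYP-D3(BJ)/def2-SVP the barrier, counted from the reactant at its lowest located minimum, rises by 1.4 kcal/mol; both barriers are in electronic energy in the gas phase.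

What happens once a continuum surrounds the molecule? Start with one model: the barrier, counted from the reactant at its lowest located minimum, falls by 1.5 kcal/mol on the way from the gas phase into a conductor-like polarizable continuum model of acetonitrile, at B3LYP-D3(BJ)/def2-SVP, in electronic energy. Swap the model and keep the solvent, and the barrier, counted from the reactant at its lowest located minimum, falls by 2.2 kcal/mol on the way from the gas phase into the SMD (solvation model based on density) continuum model of acetonitrile, at B3LYP-D3(BJ)/def2-SVP, in electronic energy. Change the solvent, and the barrier, counted from the reactant at its lowest located minimum, moves by 0.7 kcal/mol on the way from the gas phase into a conductor-like polarizable continuum model of toluene, at B3LYP-D3(BJ)/def2-SVP, in electronic energy: the two values count as about the same. Swap the model once again, and the barrier, counted from the reactant at its lowest located minimum, falls by 1.4 kcal/mol on the way from the gas phase into the SMD (solvation model based on density) continuum model of toluene, at B3LYP-D3(BJ)/def2-SVP, in electronic energy.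

That leaves the end of the path, the closed ring. The closure shows a reaction energy that comes to -0.3 kcal/mol in electronic energy between the minima at the two ends of the path at B3LYP-D3(BJ)/def2-SVP in the gas phase. It also shows a reaction energy that comes to -5.4 kcal/mol in electronic energy between the minima at the two ends of the path at ωB97M-V/def2-TZVP//B3LYP-D3(BJ)/def2-SVP in the gas phase.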